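`CC(C)C[C:2](/[CH:1]=[N:4]/C)=[N+:5]=[N-:7]`

The bond to be made is N4-N7, with none to break, in the step we draw as `CC(C)C[C:2](/[CH:1]=[N:4]/C)=[N+:5]=[N-:7]>>CC(C)C[c:2]1[cH:1][n:4](C)[n:7][n:5]1`. The step drawn here, read from left to right, is a ring closure of an alpha-diazoimine to a 1,2,3-triazole.

Let us read the left side slowly, atom by atom. C2 carries the branched alkyl group and is bonded to C1 and to N5. C1 bears one hydrogen and is drawn with a double bond to N4, and N4 carries a methyl group. N5 has a formal plus charge, and N7, bonded to N5 alone, has a formal minus charge. If we walk from N7 to N4 along the drawn bonds, we pass N5, C2 and C1, so closing N4-N7 joins the two ends of that chain.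

Now the right side. The molecule there holds a five-membered ring and is drawn with no formal charges. Going round the ring we meet C2, C1, N4, N7 and N5. N4 keeps its methyl group, and C2 keeps the branched alkyl group.

Beside N4-N7 we keep C1-C2, N4-C1 and N5-N7 on the board as well. On the left, C1-C2 is drawn single, while N4-C1 and N5-N7 are drawn double.

Before we walk the path, we fix our conventions. What follows is electronic energy at B3LYP-D3(BJ)/def2-SVP in the gas phase wherever nothing else is named, with each barrier counted from the minimum at the reactant end of the path. The charges are IAO charges and the bond orders are of Wiberg's kind, in the IAO basis.

Watching N4 and N7, we find that at 1% of the stretch of the path in which the bonds change the electronic energy at B3LYP-D3(BJ)/def2-SVP in the gas phase is 5.9 kcal/mol above the minimum at the reactant end of the path, with N4-N7 at 2.62 Å (bond order 0.14).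

Where does the transition state lie? The transition state comes at 31% of the stretch of the path in which the bonds change.

How high does it stand, and how far apart are N4 and N7 there? At 31% of the stretch of the path in which the bonds change the electronic energy at B3LYP-D3(BJ)/def2-SVP in the gas phase is 7.8 kcal/mol above the minimum at the reactant end of the path, with N4-N7 at 2.27 Å (bond order 0.32).

The point at 31% of that stretch is not the path's end: its energy stands 32.1 kcal/mol above the minimum at the product end of the path. The step as a whole has a reaction energy of -24.3 kcal/mol in electronic energy between the minima at the two ends of the path at B3LYP-D3(BJ)/def2-SVP in the gas phase.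

How high is the barrier? The step has a barrier in electronic energy above the minimum at the reactant end of the path at B3LYP-D3(BJ)/def2-SVP in the gas phase that comes to 7.8 kcal/mol, and beside it stands a barrier in electronic energy above the minimum at the reactant end of the path at ωB97M-V/def2-TZVP//B3LYP-D3(BJ)/def2-SVP in the gas phase that comes to 9.7 kcal/mol.

How far have the bond changes come at the transition state? Judged by how far the bond changes have come, the transition state is early. Along the path the bonds change in one stage.

Where on the path does N4-N7 reach the middle of its change? N4-N7 reaches half of its change at 62% of the stretch of the path in which the bonds change.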